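Look at what sits on the reacting carbons in `COC[C@H:5]1[CH:8]=[CH:4][CH2:2]1>>COC/[CH:5]=[CH:8]/[CH:4]=[CH2:2]`. C5 carries the one real substituent, a methoxymethyl group, plus one hydrogen, and it is the stereocentre of the molecule. C2, its neighbour in the ring, is a bare methylene with two hydrogens. C8 and C4 carry one hydrogen each and share the double bond. The ring has four members and one double bond, so the starting material is a substituted cyclobutene. The ether oxygen stands two bonds away from C5, with a methylene group between them, and it is no part of the ring.

Now read across the arrow. The right-hand side, `[CH2:2]=[CH:4]/[CH:8]=[CH:5]/COC`, has no ring at all: it is an open chain with two double bonds, a diene with the methoxymethyl group at one end and a terminal methylene at the other. No atom comes in and no atom leaves, so this is an isomerisation of one molecule. C5-C2 breaks, and that is the bond that opens the ring. C5-C8 rises to a double bond. C4-C2 rises to a double bond. C8-C4 drops to a single bond. C5 is now a double-bond carbon, so the stereocentre is gone, and the new double bond is drawn trans, with the methoxymethyl group and the vinyl end on opposite sides.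

For anyone planning around this diene, the practical question is simple: what does it cost to open this ring?

Each number in a solvent rests on single points at the gas-phase geometries, in electronic energy at B3LYP-D3(BJ)/def2-SVP, and is set against the gas phase; the barrier is counted from the minimum at the reactant end of the path; up to 0.5 kcal/mol counts as about the same. For this ring opening the calculation finds a barrier of 34.0 kcal/mol in the gas phase. With the conductor-like model, acetonitrile lowers the barrier by 0.4 kcal/mol; toluene lowers it by 0.2 kcal/mol: both count as about the same as in the gas phase. C5 keeps its methoxymethyl group on both sides of the arrow. With SMD, acetonitrile raises the barrier by 0.1 kcal/mol; toluene raises it by 0.5 kcal/mol: both count as about the same as in the gas phase. Between the conductor-like model and SMD the barrier differs most for toluene: by 0.7 kcal/mol, SMD's being the higher. The ether oxygen keeps both of its bonds as drawn on both sides of the arrow. The charges are IAO charges. The labelled atoms are the four ring carbons C5, C8, C4 and C2 of the cyclobutene: C5-C2 breaks, C5-C8 and C4-C2 rise to double bonds, and C8-C4 drops to a single bond. The labelled atoms bear about as much charge, whatever its sign, at the transition state as at the reactant end of the path. Of every 100 steps computed alike whose labelled atoms bear about as much charge, signs aside, at the transition state, acetonitrile in the conductor-like model lowers the barrier in 51, leaves it about the same in 33 and raises it in 16: this step is one of the 33 with about the same barrier; in SMD acetonitrile leaves this step's barrier about the same.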